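`N[CH2:6][CH2:7][N:8]=[O:9]`

Take the groups at the reacting atoms first: an amino group sits on C6, and a nitroso group, N8 doubly bonded to O9, sits on C7, in the reaction `N[CH2:6][CH2:7][N:8]=[O:9]>>N[CH2:6][N+:8]([O-:9])=[CH2:7]`. What changes in this step is this: a carbon-nitrogen bond forms, a carbon-carbon bond breaks, a carbon-nitrogen single bond becomes a double bond and a nitrogen-oxygen double bond becomes a single bond; the class of this step holds steps that start from one molecule, taken from a public data set and computed anew, that share one pattern of such changes with it. In the steps of one class the same bonds change and the same ones share an atom; the members have at most 8 non-hydrogen atoms. What is the starting molecule? It is a neutral open chain, five non-hydrogen atoms long: the amino nitrogen, C6, C7, N8 and O9. Both carbons are methylene groups, the amino nitrogen carries two hydrogens, and N8 carries none. C6 and N8 share no bond in this molecule; C7 is bonded to each of them. O9 is a terminal atom, bonded to N8 alone. Now look along the labelled atoms: each of the three bonds joining them changes in this step, and one new bond appears. Which is which? C7-C6 breaks and C6-N8 forms. N8-O9 drops to a single bond, and C7-N8 rises to a double bond. What is new on the right? The product is a nitrone, neutral overall. N8 bears a formal positive charge and has three bonded neighbours: C6, C7 and O9. O9 bears a formal negative charge. C7 is now a methylene end, bonded to N8 alone, and C6 joins N8 to the amino group. B3LYP-D3(BJ)/def2-SVP, gas phase, for energies, geometries and harmonic frequencies alike; in this class one molecule passes through the saddle point, and both barriers count from the minimum at the reactant end of the path. To the electronic barrier is added the change in zero-point energy, the energy that a molecule's vibrations keep even at absolute zero. For this step the calculation gives 42.6 kcal/mol in electronic energy and 40.6 kcal/mol with zero-point energy: its correction is -2.0 kcal/mol. Counted over 31 of the class's steps, the correction has a median of -1.7 kcal/mol; the middle four fifths reach from -2.4 kcal/mol to -1.0 kcal/mol; the step told here lies inside that range. With only the electronic barrier of a further step in hand: take off 1.7 kcal/mol, keep 0.7 kcal/mol as margin; at least four of five counted steps lay inside. Applied here the rule yields 40.9 kcal/mol, the calculation 40.6 kcal/mol; that leaves 0.3 kcal/mol, which is inside the margin. With the geometries unchanged, a better level, ωB97M-V/def2-TZVP, gives this step an electronic barrier of 49.6 kcal/mol.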